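`C=[CH:1][O:8][CH2:3][NH:4]C#N`

Which bonds have to be made and which broken among C1, O8, C3 and N4? Read them off the reaction as drawn: `C=[CH:1][O:8][CH2:3][NH:4]C#N>>[O:8]=[CH2:3].C=[CH:1][NH:4]C#N`. The bonds that change in this step: a carbon-nitrogen bond forms, a carbon-nitrogen bond breaks, a carbon-oxygen bond breaks and a carbon-oxygen single bond becomes a double bond; the members of its class, steps that start from one molecule, drawn from two public data sets and recomputed here, share this pattern. The sorting looks at the changing bonds and at which of them share an atom, at nothing beyond in the molecule; the members hold up to 10 non-hydrogen atoms.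

What do you have in the reactant, `C=[CH:1][O:8][CH2:3][NH:4]C#N`? It is an open chain with a vinyl group at one end and a cyano group at the other. Start at the vinyl end: C1 carries one hydrogen, is double-bonded to a terminal methylene carbon and is singly bonded to O8. O8 is an ether oxygen with two carbon neighbours, C1 and C3. C3 is a methylene carbon between O8 and N4. N4 carries one hydrogen and the cyano group, and its third neighbour is C3. Which bonds are lost? C1-O8 breaks and C3-N4 breaks. And what is new? N4-C1 forms, and C3-O8 rises to a double bond. What do you hold as products? You have two molecules: formaldehyde, `[CH2:3]=[O:8]`, built from C3 and O8, and vinylcyanamide, `C=[CH:1][NH:4]C#N`, in which C1 bears N4 where O8 stood. What about the transition state? At the saddle point the reacting atoms C1, O8, C3 and N4 form a ring of four atoms.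

Gas phase, electronic energies, barriers from the minimum at the reactant end of the path; the geometries come from B3LYP-D3(BJ)/def2-SVP. Between B3LYP/def2-SVP and B3LYP-D3(BJ)/def2-SVP this step's barrier moves by -1.1 kcal/mol: from 77.3 kcal/mol to 76.2 kcal/mol. Eight of ten of the 128 steps of its class computed alike show a move between -2.0 kcal/mol and -0.4 kcal/mol, with a median of -0.9 kcal/mol: this step lies inside that span. Here the allowance outweighs the class's median move, -0.9 kcal/mol; take the barrier at B3LYP/def2-SVP of a next step computed alike and add the median of its class; the barrier at B3LYP-D3(BJ)/def2-SVP should lie within 1.1 kcal/mol of that: eight of ten or more of the counted steps lay inside. If nothing is added, this step's barrier at B3LYP/def2-SVP is 1.1 kcal/mol off the one at B3LYP-D3(BJ)/def2-SVP; adding the median gives 76.4 kcal/mol and leaves 0.2 kcal/mol: within the allowance. This step is itself among the 128 steps counted.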